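`O=[S@:1]1[CH2:5][CH:9]=[CH:7][C@@H:4](c2ccccc2F)[O:6]1>>O=[S:1]=[O:6].Fc1ccccc1/[CH:4]=[CH:7]/[CH:9]=[CH2:5]`

`O=[N+]([O-])c1cccc([C@H:4]2[CH:7]=[CH:9][CH2:5][S@@:1](=O)[O:6]2)c1>>O=[N+]([O-])c1cccc(/[CH:4]=[CH:7]/[CH:9]=[CH2:5])c1.O=[S:1]=[O:6]`

Read from left to right, both reactions drawn here are of one class: each is a retro-hetero-Diels-Alder loss of sulfur dioxide from a sultine to a diene.

The 2-fluorophenyl member and the 3-nitrophenyl member differ in one place: the aryl group on C4. In the 2-fluorophenyl member, that group is a benzene ring with a fluorine on the ring carbon next to the one bonded to C4. In the 3-nitrophenyl member, it is a benzene ring with a nitro group on the ring carbon two bonds away from the one bonded to C4. The rest of the two drawings is alike.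

Each reactant is a ring of six atoms: S1, C5, C9, C7, C4 and O6. S1 carries a second oxygen outside the ring, C5 is a methylene carbon, and C9-C7 is the ring's carbon-carbon double bond. C4 bears one hydrogen and the aryl group, and it is bonded to O6.

Two bonds break: C5-S1 and C4-O6. No new bond joins atoms that were apart. C5-C9 rises to a double bond, C7-C4 rises to a double bond, C9-C7 drops to a single bond, and O6-S1 rises to a double bond. The aryl group sits directly on C4, one end of the breaking C4-O6 bond.

Each reaction gives two molecules: sulfur dioxide, made up of S1, O6 and the second oxygen, and a diene with the chain C5, C9, C7, C4, its methylene end at C5 and the aryl group at C4.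

For either member a barrier is the height above the reactant at its lowest located minimum; every barrier below is an electronic energy in the gas phase; the geometries come from B3LYP-D3(BJ)/def2-SVP for both levels; which barrier is the lower is said only for gaps over 1.0 kcal/mol.

At B3LYP-D3(BJ)/def2-SVP, the 2-fluorophenyl member has a barrier of 16.3 kcal/mol and the 3-nitrophenyl member one of 17.2 kcal/mol: 0.9 kcal/mol apart, and so too close to call.

The 2-fluorophenyl member comes to a barrier of 19.5 kcal/mol at ωB97M-V/def2-TZVP, the 3-nitrophenyl member to one of 20.7 kcal/mol; the gap is 1.2 kcal/mol, and the lower barrier is the 2-fluorophenyl member's.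

The barriers move by +3.2 kcal/mol for the 2-fluorophenyl member and by +3.5 kcal/mol for the 3-nitrophenyl member between B3LYP-D3(BJ)/def2-SVP and ωB97M-V/def2-TZVP; the gap between the two, counted as the 3-nitrophenyl member's barrier less the 2-fluorophenyl member's, changes from +0.9 kcal/mol to +1.2 kcal/mol, by 0.3 kcal/mol.

With 240 pairs of 221 reactions of this class counted, a barrier's move has a median size of 5.6 kcal/mol, a gap's move one of 0.4 kcal/mol, and eight of ten gaps move by no more than 1.2 kcal/mol; 117 of the pairs have a gap that is called at B3LYP-D3(BJ)/def2-SVP: at ωB97M-V/def2-TZVP the order is kept in 87 of these, turned round in 1 and too close to call in 29; the count holds this pair too.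

If a further pair of this class is in question, take the gap at B3LYP-D3(BJ)/def2-SVP as the estimate of the gap at ωB97M-V/def2-TZVP, usually to within 1.2 kcal/mol; against a gap's 0.4 kcal/mol, a barrier's own median move is 5.6 kcal/mol: twice as much or more; these numbers leave aside how near either level comes to the truth.

For this pair the gap's move is 0.3 kcal/mol: within the 1.2 kcal/mol of eight in ten; at B3LYP-D3(BJ)/def2-SVP the two are too close to call; at ωB97M-V/def2-TZVP the 2-fluorophenyl member has the lower barrier.

How often such an estimate holds was counted on some computed cases of the class; for further cases it may hold less often.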